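Read the drawing with me: `O=C[c:2]1nc[cH:3][n:6][n:8]1.CC(C)(c1ncco1)[C:1]#[CH:5]>>CC(C)(c1ncco1)[c:1]1[c:2](C=O)nc[cH:3][cH:5]1.[N:6]#[N:8]`. What sits at the reacting atoms? One of the two molecules on the left, `O=C[c:2]1nc[cH:3][n:6][n:8]1`, is a six-membered triazine ring with a formyl group on C2. C2 has two ring nitrogens as neighbours, N8 and an unlabelled one. C3, across the ring, carries a hydrogen, and its ring neighbours are N6 and an unlabelled carbon. N6 and N8 are bonded to each other, so C2, N8, N6 and C3 stand in a row along the ring. The other molecule, `[CH:5]#[C:1]C(C)(C)c1ncco1`, is a terminal alkyne. C5 carries a hydrogen. C1 carries a carbon that bears two methyl groups and an oxazole ring, joined through the ring carbon between oxygen and nitrogen.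

As drawn, from left to right, this step is a Diels-Alder reaction of a triazine or pyridazine with an alkyne in which dinitrogen leaves in the same kinetic step. From the saddle point the path followed at this level leads down to the aromatic ring and dinitrogen and passes the bicyclic adduct's geometry without stopping at a minimum.

Which bonds change? C2-C1 forms and C3-C5 forms, and these two new bonds join the two ends of the alkyne to the triazine ring. C2-N8 breaks and N6-C3 breaks. What becomes of the two nitrogens? N6 and N8 are the atoms of `[N:6]#[N:8]`, and N8-N6, a ring bond on the left, is the triple bond of that molecule on the right. And C1-C5? Drawn as a triple bond in the alkyne, it is a ring bond in `CC(C)(c1ncco1)[c:1]1[cH:5][cH:3]cn[c:2]1C=O`. New in that product is a six-membered pyridine ring made of C1, C2, C3, C5, the unlabelled nitrogen and the unlabelled carbon. C2 now bears the formyl group and C1 the carbon with the methyl groups and the oxazole, while C3 and C5 each bear a hydrogen.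

The two barriers are taken from the separated molecules; one level serves throughout, B3LYP-D3(BJ)/def2-SVP, for geometries and harmonic frequencies too; free energies are for ideal gases at 1 atm each, 298.15 K; in this class two molecules meet at the saddle point. To reach a free energy of activation the electronic barrier is corrected for zero-point energy, for thermal enthalpy and, through minus the temperature times its change, for entropy. On this step a correction of +15.2 kcal/mol links the electronic barrier, 18.1 kcal/mol, to the barrier in free energy, 33.3 kcal/mol. +15.2 kcal/mol is the entropy term by itself: where two molecules moved and turned freely, one unit does so at the saddle point, and the rest has become vibration. 296 of this class's steps give a median correction of +14.1 kcal/mol; their middle four fifths span +12.9 kcal/mol to +15.4 kcal/mol; the step told here lies inside that range. A margin of 1.3 kcal/mol around the electronic barrier plus 14.1 kcal/mol took in at least four in five of these steps: keep it for a further step. Applied here the rule yields 32.2 kcal/mol, the calculation 33.3 kcal/mol; that leaves 1.1 kcal/mol, which is inside the margin.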